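The exam question asks what separates the four paths open to `CO[c:3]1o[cH:7][cH:9][cH:1]1` and `C1CC1[CH:5]=[O:6]`, and how high the barrier stands on each.

All four paths start from these same two molecules, and they differ in the way the carbon-oxygen double bond of the second adds across the ring of the first. In the ring, C3 carries the methoxy group, C7 stands on the other side of the ring oxygen, and C1 and C9 lie between them. The other molecule brings C5, which carries the cyclopropyl group, and O6.

On the two ortho paths C3-C5 forms and C7-O6 forms, as in `CO[c:3]1o[cH:7][cH:9][cH:1]1.C1CC1[CH:5]=[O:6]>>CO[C@@:3]12O[C@@H:7]([CH:9]=[CH:1]1)[O:6][C@H:5]2C1CC1`. On the two meta paths C7-C5 forms and C3-O6 forms, as in `CO[c:3]1o[cH:7][cH:9][cH:1]1.C1CC1[CH:5]=[O:6]>>CO[C@:3]12O[C@H:7]([CH:9]=[CH:1]1)[C@H:5](C1CC1)[O:6]2`. On all four paths C1-C9 rises to a double bond, C3-C1 drops to a single bond, C9-C7 drops to a single bond and C5-O6 drops to a single bond. An ortho product has two oxygen atoms on C3 and two on C7, while a meta product has three oxygen atoms on C3 and one on C7. Each pair splits by name into endo and exo, with the same bonds: the endo ortho path leads to `CO[C@@]12C=C[C@@H](O[C@H]1C1CC1)O2`, the exo meta path to `CO[C@@]12C=C[C@@H](O1)[C@@H](C1CC1)O2`, the endo meta path to `CO[C@@]12C=C[C@@H](O1)[C@H](C1CC1)O2` and the exo ortho path to `CO[C@]12C=C[C@H](O[C@H]1C1CC1)O2`.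

Two things are open. Does the choice of bond pair matter for the barrier, and does the choice between endo and exo? At each transition state the reacting atoms form a ring of six atoms, and the answer starts with the new bonds in that ring. The bond orders are of Wiberg's kind, in the IAO basis, at B3LYP-D3(BJ)/def2-SVP.

The optimised endo ortho structure has 1.93 Å for C3-C5 and 1.97 Å for C7-O6 at the transition state of the endo ortho path, and there the two forming bonds have made 51% of their change in bond order on average. The exo meta structure has 1.83 Å for C7-C5 and 2.12 Å for C3-O6 at the transition state of the exo meta path, and there the two forming bonds have made 48% of their change in bond order on average. The endo meta structure has 1.82 Å for C7-C5 and 2.11 Å for C3-O6 at the transition state of the endo meta path, and there the two forming bonds have made 48% of their change in bond order on average. The exo ortho structure has 1.95 Å for C3-C5 and 1.94 Å for C7-O6 at the transition state of the exo ortho path, and there the two forming bonds have made 52% of their change in bond order on average.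

Now the energies. Barriers are counted from the separated molecules; unless something else is named they are given in electronic energy, in the gas phase, at ωB97M-V/def2-TZVP//B3LYP-D3(BJ)/def2-SVP. Computed, the four paths stand in rising order of the barrier in electronic energy above the separated molecules at ωB97M-V/def2-TZVP//B3LYP-D3(BJ)/def2-SVP in the gas phase: the endo meta path, 18.2 kcal/mol, and the exo meta path, 18.6 kcal/mol, about the same; the endo ortho path, 28.4 kcal/mol; the exo ortho path, 30.6 kcal/mol.

Within the meta pair, the barrier in electronic energy above the separated molecules at ωB97M-V/def2-TZVP//B3LYP-D3(BJ)/def2-SVP in the gas phase of the exo meta path and that of the endo meta path lie 0.4 kcal/mol apart, which counts as about the same. For this pair, the endo meta path and the exo meta path lie too close to name a winner. Turning to the two endo paths, with their different bond pairs, the barrier in electronic energy above the separated molecules at ωB97M-V/def2-TZVP//B3LYP-D3(BJ)/def2-SVP in the gas phase of the endo meta path lies 10.2 kcal/mol below that of the endo ortho path. The whole series spans a range of 12.4 kcal/mol between the lowest and the highest value of the barrier in electronic energy above the separated molecules at ωB97M-V/def2-TZVP//B3LYP-D3(BJ)/def2-SVP in the gas phase in the series.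

What sets the transition states apart? How evenly do the two new bonds advance on each path? The calculation arranges the paths in rising order of the synchronicity at the transition state: the endo meta path, 0.63, and the exo meta path, 0.63, about the same; the endo ortho path, 0.85, and the exo ortho path, 0.88, about the same. For the meta pair the two new bonds can be told apart: C7-C5 is further along than C3-O6 at the transition state of the endo meta path, and at the transition state of the exo meta path, C7-C5 is further along than C3-O6. And where does the saddle point stand along each path? In the calculation, the transition state is central in all four paths.

The last comparison is between the two ends of each path, the separate starting molecules and the separate product. In rising order of the reaction energy in electronic energy between the separate, relaxed molecules of the two sides at ωB97M-V/def2-TZVP//B3LYP-D3(BJ)/def2-SVP in the gas phase: the exo meta path, -3.5 kcal/mol, and the endo meta path, -2.7 kcal/mol, about the same; the endo ortho path, 1.5 kcal/mol, and the exo ortho path, 1.5 kcal/mol, about the same.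

Does the reaction energy go along with the barrier here?

Among the four paths, in every pair that differs in both, the lower barrier in electronic energy above the separated molecules at ωB97M-V/def2-TZVP//B3LYP-D3(BJ)/def2-SVP in the gas phase goes with the lower reaction energy between the separate, relaxed molecules of the two sides; in one further pair the barrier differs though the reaction energy does not.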